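Question: how high is the barrier of `N#Cc1ccc([C:2]2=[C:6](Cl)[CH2:8][C:1](=[O:3])[CH2:4]2)cc1>>N#Cc1ccc([C:2]([C:6](Cl)=[CH2:8])=[CH2:4])cc1.[C-:1]#[O+:3]`, and how far does that number differ from one level of theory to another?

Answer: the structure on the left holds a ring of five atoms, C2, C6, C8, C1 and C4. C1 is the ketone carbon and carries O3. Its two ring neighbours, C8 and C4, are methylene groups. C2 and C6 are joined by the ring double bond; C2 carries a phenyl ring with a cyano group at the para position, and C6 carries chlorine.

The step drawn here, read from left to right, is a cheletropic loss of carbon monoxide from a cyclic ketone to a diene.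

The two sides show which bonds change. C8-C1 breaks and C4-C1 breaks, so C1 leaves the ring with O3 attached. C1-O3 becomes the triple bond of carbon monoxide. C8-C6 rises to a double bond, C2-C4 rises to a double bond, and C6-C2 drops to a single bond. The remaining carbon skeleton is an open chain with methylene ends at C8 and C4, with chlorine still on C6 and the phenyl ring still on C2.

The saddle point and the minima on both sides were optimised at B3LYP-D3(BJ)/def2-SVP. Every other level is a single point on those geometries. The first of these is PBE0-D3(BJ)/def2-SVP, with a different functional and the same basis set; then come M06-2X/def2-TZVP and ωB97X-D/6-311+G(d,p), each with its own functional and basis set. What barrier does each level give, and what reaction energy?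

Barriers are counted from the reactant at its lowest located minimum; unless something else is named they are given in electronic energy, in the gas phase, at B3LYP-D3(BJ)/def2-SVP. For this loss of carbon monoxide, the calculation finds a 56.9 kcal/mol barrier in electronic energy above the reactant at its lowest located minimum at B3LYP-D3(BJ)/def2-SVP in the gas phase. The first single point gives a 64.1 kcal/mol barrier in electronic energy above the reactant at its lowest located minimum at PBE0-D3(BJ)/def2-SVP//B3LYP-D3(BJ)/def2-SVP in the gas phase. Next comes a 56.0 kcal/mol barrier in electronic energy above the reactant at its lowest located minimum at M06-2X/def2-TZVP//B3LYP-D3(BJ)/def2-SVP in the gas phase. The third single point brings a 60.6 kcal/mol barrier in electronic energy above the reactant at its lowest located minimum at ωB97X-D/6-311+G(d,p)//B3LYP-D3(BJ)/def2-SVP in the gas phase.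

Now the reaction energies. Between `N#Cc1ccc(C2=C(Cl)CC(=O)C2)cc1` on the left and `C=C(Cl)C(=C)c1ccc(C#N)cc1` with `[C-]#[O+]` on the right stands a reaction energy in electronic energy between the separate, relaxed molecules of the two sides at B3LYP-D3(BJ)/def2-SVP in the gas phase that comes to 32.5 kcal/mol. For the same two sides, the first single point gives a reaction energy in electronic energy between the separate, relaxed molecules of the two sides at PBE0-D3(BJ)/def2-SVP//B3LYP-D3(BJ)/def2-SVP in the gas phase that comes to 42.8 kcal/mol. Next comes a reaction energy in electronic energy between the separate, relaxed molecules of the two sides at M06-2X/def2-TZVP//B3LYP-D3(BJ)/def2-SVP in the gas phase that comes to 24.6 kcal/mol. The third single point brings a reaction energy in electronic energy between the separate, relaxed molecules of the two sides at ωB97X-D/6-311+G(d,p)//B3LYP-D3(BJ)/def2-SVP in the gas phase that comes to 29.6 kcal/mol.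

How far does each single point stand from the barrier at the level of the geometry? Taking the levels in the same order, set against B3LYP-D3(BJ)/def2-SVP, PBE0-D3(BJ)/def2-SVP//B3LYP-D3(BJ)/def2-SVP raises the barrier, counted from the reactant at its lowest located minimum, by 7.2 kcal/mol, both in electronic energy in the gas phase. Next, set against B3LYP-D3(BJ)/def2-SVP, M06-2X/def2-TZVP//B3LYP-D3(BJ)/def2-SVP moves the barrier, counted from the reactant at its lowest located minimum, by 0.9 kcal/mol, which counts as about the same, both in electronic energy in the gas phase. Finally, set against B3LYP-D3(BJ)/def2-SVP, ωB97X-D/6-311+G(d,p)//B3LYP-D3(BJ)/def2-SVP raises the barrier, counted from the reactant at its lowest located minimum, by 3.7 kcal/mol, both in electronic energy in the gas phase.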